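If these two molecules join into a ring, how many ways are there, and how do those ways differ?

Begin at the fork, and read the two molecules atom by atom. All four paths start from the same pair of structures, `COC(=O)C[N+:1](=[CH2:6])[O-:9]` and `CO/[CH:4]=[CH:3]/C`. In the one partner, N1 is the middle atom, with C6 and O9 as the two ends that can take up new bonds. In the other, C3 carries the methyl group, C4 carries the methoxy group, and the two are joined by the alkene double bond.

Two orientations are open. With the methyl-bearing carbon at carbon, C6-C3 and O9-C4 form: `COC(=O)C[N+:1](=[CH2:6])[O-:9].CO/[CH:4]=[CH:3]/C>>COC(=O)C[N:1]1[CH2:6][C@H:3](C)[C@@H:4](OC)[O:9]1`. With the methyl-bearing carbon at oxygen, C6-C4 and O9-C3 form: `COC(=O)C[N+:1](=[CH2:6])[O-:9].CO/[CH:4]=[CH:3]/C>>COC(=O)C[N:1]1[CH2:6][C@@H:4](OC)[C@H:3](C)[O:9]1`. Each orientation closes a ring of five atoms. Each also goes by two names, endo and exo, taken from the methyl group, and within an orientation the bonds are the same. That gives four paths: the endo and the exo path with the methyl-bearing carbon at carbon, and the exo and the endo path with it at oxygen. Endo and exo go by the alkene's methyl group here, and not by its ether group.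

To compare them, we need a common language for the bonds: the charges are IAO charges and the bond orders are of Wiberg's kind, in the IAO basis, at B3LYP-D3(BJ)/def2-SVP. As drawn, C6-N1 drops to a single bond on all four paths, and C3-C4 drops to a single bond as well.

How far have the two new bonds come at each transition state? Take the carbon orientation, endo shape: C6-C3 stands at 42% of its change in bond order at the transition state of the endo methyl-bearing carbon at carbon path, and O9-C4 stands at 26% of its change in bond order. Its exo partner forms the same two bonds: C6-C3 stands at 41% of its change in bond order at the transition state of the exo methyl-bearing carbon at carbon path, and O9-C4 stands at 28% of its change in bond order.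

Now turn to the oxygen orientation, exo shape: C6-C4 stands at 41% of its change in bond order at the transition state of the exo methyl-bearing carbon at oxygen path, and O9-C3 stands at 36% of its change in bond order. In the calculation, at the transition state of the exo methyl-bearing carbon at oxygen path, C6-C4 and O9-C3 are about equally far along. The endo shape of that orientation comes next: C6-C4 stands at 46% of its change in bond order at the transition state of the endo methyl-bearing carbon at oxygen path, and O9-C3 stands at 38% of its change in bond order.

Next, the energies, and one convention covers them: unless the sentence names something else, read every energy as electronic energy at ωB97M-V/def2-TZVP on geometries from B3LYP-D3(BJ)/def2-SVP in the gas phase and every barrier as measured from the separated molecules. How high is each barrier? In rising order of the barrier in electronic energy above the separated molecules at ωB97M-V/def2-TZVP//B3LYP-D3(BJ)/def2-SVP in the gas phase: the exo methyl-bearing carbon at carbon path, 8.9 kcal/mol; the endo methyl-bearing carbon at carbon path, 10.7 kcal/mol; the exo methyl-bearing carbon at oxygen path, 14.0 kcal/mol; the endo methyl-bearing carbon at oxygen path, 18.3 kcal/mol. The whole series spans a range of 9.4 kcal/mol between the lowest and the highest value of the barrier in electronic energy above the separated molecules at ωB97M-V/def2-TZVP//B3LYP-D3(BJ)/def2-SVP in the gas phase in the series.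

Let us take the pairs one at a time. Within the carbon orientation, the two shapes compare like this: the barrier in electronic energy above the separated molecules at ωB97M-V/def2-TZVP//B3LYP-D3(BJ)/def2-SVP in the gas phase of the endo methyl-bearing carbon at carbon path lies 1.8 kcal/mol above that of the exo methyl-bearing carbon at carbon path. On that pair the calculation is clear: the exo methyl-bearing carbon at carbon path is favoured over the endo methyl-bearing carbon at carbon path, of the paths computed. Between the two exo paths, the barrier in electronic energy above the separated molecules at ωB97M-V/def2-TZVP//B3LYP-D3(BJ)/def2-SVP in the gas phase of the exo methyl-bearing carbon at carbon path lies 5.1 kcal/mol below that of the exo methyl-bearing carbon at oxygen path.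

What sets the transition states apart? Ask where each one stands on its path. Here, the transition state of the endo methyl-bearing carbon at carbon path is early, and the transition state of the exo methyl-bearing carbon at carbon path is early. For the other orientation, the transition state of the exo methyl-bearing carbon at oxygen path is early, while the transition state of the endo methyl-bearing carbon at oxygen path is central.

Then look at the two ends of the middle atom's unit, one atom at a time. What charge does O9 carry? In rising order of the charge on O9 at the transition state: the endo methyl-bearing carbon at carbon path, -0.53 e; the exo methyl-bearing carbon at carbon path, -0.49 e; the endo methyl-bearing carbon at oxygen path, -0.44 e, and the exo methyl-bearing carbon at oxygen path, -0.43 e, about the same. And what charge does C6 carry? In rising order of the charge on C6 at the transition state: the exo methyl-bearing carbon at oxygen path, -0.22 e; the endo methyl-bearing carbon at oxygen path, -0.19 e, and the exo methyl-bearing carbon at carbon path, -0.18 e, and the endo methyl-bearing carbon at carbon path, -0.17 e, about the same.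

One last comparison remains, the products themselves. The two orientations give two different rings, and the calculation places them like this: in rising order of the reaction energy in electronic energy between the separate, relaxed molecules of the two sides at ωB97M-V/def2-TZVP//B3LYP-D3(BJ)/def2-SVP in the gas phase: the exo methyl-bearing carbon at carbon path, -43.1 kcal/mol, and the endo methyl-bearing carbon at carbon path, -42.4 kcal/mol, about the same; the exo methyl-bearing carbon at oxygen path, -35.5 kcal/mol, and the endo methyl-bearing carbon at oxygen path, -35.4 kcal/mol, about the same.

Does the reaction energy go along with the barrier here?

Among the four paths, in every pair that differs in both, the lower barrier in electronic energy above the separated molecules at ωB97M-V/def2-TZVP//B3LYP-D3(BJ)/def2-SVP in the gas phase goes with the lower reaction energy between the separate, relaxed molecules of the two sides; in two further pairs the barrier differs though the reaction energy does not.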